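Which groups sit on or next to the reacting atoms in `[CH3:9][OH:6].COC(=O)c1ccc(/[CH:4]=[N:5]/C)cc1>>[CH2:9]=[O:6].COC(=O)c1ccc([CH2:4][NH:5]C)cc1`? One molecule is methanol. C9 is its methyl carbon and bears three hydrogens, H9 among them, and it is joined to O6, which bears H6. The other molecule is an imine. C4 bears one hydrogen and a benzene ring, and its double bond runs to N5. N5 carries a methyl group and has no hydrogen as drawn. On the ring, a methyl ester group stands para to C4.

As drawn, from left to right, this step is an uncatalysed transfer of two hydrogens from an alcohol to an imine.

Which atoms take part? Four come from methanol: C9, O6, H6 and H9. Two come from the imine: C4 and N5. The methyl group on N5, the benzene ring and the ester group appear unchanged on both sides of the arrow, and none of their bonds is among those that change.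

Where do the two hydrogens go? H9 passes from C9 to C4, and H6 passes from O6 to N5. H9-C9 breaks and O6-H6 breaks. H9-C4 forms and H6-N5 forms. H6 and H9 are the atoms that cross between the two molecules, and no bond joins their heavier atoms.

What becomes of the bonds between the heavier atoms? C9-O6 rises to a double bond, and C4-N5 drops to a single bond.

What stands on the right of the arrow? There is formaldehyde, and there is a secondary amine in which C4 is a methylene carbon on the ring and N5 bears the methyl group and the former H6.

The geometries come from B3LYP-D3(BJ)/def2-SVP; the barriers, electronic energies in the gas phase, count from the separated molecules. At B3LYP-D3(BJ)/def2-SVP this step's barrier is 21.1 kcal/mol, at B3LYP-D3(BJ)/def2-TZVP 26.1 kcal/mol: a move by +5.0 kcal/mol. Of its class 31 steps are computed alike: for them that move has a median of +6.1 kcal/mol, and eight of ten lie between +5.0 kcal/mol and +7.1 kcal/mol: this step lies at the lower edge of that span. In eight of ten or more of these steps the class's median, added to the barrier at B3LYP-D3(BJ)/def2-SVP, gave the barrier at B3LYP-D3(BJ)/def2-TZVP to within 1.1 kcal/mol: on a next step of the class computed alike allow for that much. For this step the sum is 27.2 kcal/mol and the barrier at B3LYP-D3(BJ)/def2-TZVP 26.1 kcal/mol: 1.1 kcal/mol apart, within the allowance.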